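In `C/[CH:7]=[C:2](\N)[C:5](=O)[C@H:4](C)N>>C[C@H:7]([C:2](N)=[C:5]=O)[C@H:4](C)N`, the bond to be made is C4-C7 and the bond to be broken is C4-C5. Its class: steps of two public data sets, computed anew, in which bonds between the same elements form, break and change their order in the same pattern.

The reactant is an open-chain unsaturated ketone, and neither it nor the product carries a formal charge as drawn. The carbonyl carbon C5 bears the oxygen and has two carbon neighbours, C2 and C4. C2 is an alkene carbon that bears an amino group and is joined to C7 by the double bond. C7, the other alkene carbon, bears one hydrogen and one methyl group. C4 is a saturated stereocentre that bears one hydrogen, one methyl group and one amino group. The four atoms C4, C5, C2 and C7 make up an unbranched chain in the reactant, with C4 and C7 at its two ends.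

The step is an isomerisation in which C4 keeps its hydrogen, its methyl group and its amino group while it exchanges C5 for C7 as its carbon partner. At the saddle point, C4, C5, C2 and C7 form a ring of four atoms. C5-C2 rises to a double bond, and C2-C7 drops to a single bond. The product is a ketene: C5 now bears the oxygen and the new double bond to C2, and has no other neighbour. C7 is now a saturated stereocentre, bonded to C4 through the new bond, and it retains its hydrogen and its methyl group.

On geometries from B3LYP-D3(BJ)/def2-SVP throughout: electronic energies in the gas phase, with barriers from the minimum at the reactant end of the path. The barrier of this step: 87.9 kcal/mol at M06-2X/def2-TZVP; 88.0 kcal/mol at ωB97M-V/def2-TZVP; the move, +0.1 kcal/mol. That move has a median of +0.4 kcal/mol in its class (808 steps computed alike) and runs from -1.1 kcal/mol to +2.2 kcal/mol in eight of ten: this step lies inside that span. A small median move, +0.4 kcal/mol: what counts on a next step of this class computed alike is the allowance, 1.8 kcal/mol around the barrier at M06-2X/def2-TZVP with the median added: it held in eight of ten or more of these steps. On this step itself 87.9 kcal/mol with the median added gives 88.3 kcal/mol, 0.3 kcal/mol from the 88.0 kcal/mol at ωB97M-V/def2-TZVP: within that allowance; taken as it is, the barrier at M06-2X/def2-TZVP misses that at ωB97M-V/def2-TZVP by 0.1 kcal/mol; this step is one of the 808 steps counted.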